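`C[C:1](C)=[C:8]=O.C[C:7]#[C:9]c1ccoc1`

Two methyl groups sit on C1 of the ketene `C[C:1](C)=[C:8]=O`, and C1 is joined by a double bond to C8, which carries the oxygen. The alkyne `C[C:7]#[C:9]c1ccoc1` has a methyl group on C7 and a furan ring on C9, with the ring attached through a ring carbon two bonds away from the ring oxygen. The product as drawn is `C[C:1]1(C)[C:8](=O)[C:9](c2ccoc2)=[C:7]1C`. As drawn, from left to right, this step is a [2+2] cycloaddition of a ketene with an alkyne to a cyclobutenone.

Each partner brings two reacting carbons: C1 and C8 on the ketene, C7 and C9 on the alkyne. C8 holds two double bonds, one to C1 and one to oxygen, and bears no other group. C1 has its two methyl groups and its double bond to C8, and it carries no hydrogen. The same goes for the alkyne carbons: C7 and C9 each hold one carbon group and are tied to each other by a triple bond.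

Two bonds form. C1-C7 is a new bond between the dimethyl end of the ketene and the methyl end of the alkyne. C8-C9 is a new bond between the ketene carbon that carries the oxygen and the furan end of the alkyne. Two existing bonds change order as drawn. C1-C8 drops to a single bond. C9-C7, a triple bond in the alkyne, drops to a double bond. The carbon-oxygen double bond at C8 is drawn the same on both sides, and so are the furan ring and the three methyl groups. Nothing is split off, and every atom of both molecules ends up in the one product.

What is new in the product is a ring of four carbon atoms, running C1, C8, C9, C7. It holds a ketone at C8, a carbon with two methyl groups at C1, and a ring double bond between the furan-bearing C9 and the methyl-bearing C7.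

Both barriers count from the separated molecules, at B3LYP-D3(BJ)/def2-SVP, with geometries and harmonic frequencies of that level, as ideal gases at 298.15 K and 1 atm each; in this class two molecules meet at the saddle point. Added here are the changes in zero-point energy and thermal enthalpy and the entropy term, which is minus the temperature times the change in entropy. This reaction's barrier: 18.7 kcal/mol in electronic energy, 32.7 kcal/mol in free energy; the correction is +14.0 kcal/mol. Two molecules become one unit at the saddle point, so free motion turns into vibration: the entropy term alone comes to +14.3 kcal/mol. In the 70 reactions counted for this class the median correction is +11.9 kcal/mol, four in five from +10.2 kcal/mol to +13.6 kcal/mol; here it lies over that range. Among these reactions a correction of +11.9 kcal/mol brought the electronic barrier to the one in free energy, within a margin of 1.7 kcal/mol, in at least four cases in five. This reaction's own sum, 30.6 kcal/mol, misses the computed 32.7 kcal/mol by 2.1 kcal/mol: outside the margin.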